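On the left of `CCC[C:1](=[O:9])/[CH:8]=[C:6](/C)[O:7][SiH:5](C)C>>CCC/[C:1]([O:9][SiH:5](C)C)=[CH:8]/[C:6](C)=[O:7]`, C1 carries a propyl chain and the carbonyl oxygen O9, and it is joined to C8, a carbon with one hydrogen. C8 is double-bonded to C6, which bears a methyl group and O7. O7 in turn holds Si5, a silicon atom with two methyl groups and one hydrogen. O9 and O7 thus stand at the two ends of a chain that runs through C1, C8 and C6, and Si5 is bonded to one of those ends. On the right, Si5 is bonded to O9, and O7 is a carbonyl oxygen on C6.

The step drawn here, read from left to right, is a 1,5-shift of a silyl group between the two oxygens of a silyl enol ether of a 1,3-dicarbonyl compound.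

At silicon, O9-Si5 forms and O7-Si5 breaks. Along the chain, C1-C8 rises to a double bond, C6-O7 rises to a double bond, O9-C1 drops to a single bond and C8-C6 drops to a single bond. The saddle point and the minima on both sides were optimised at B3LYP-D3(BJ)/def2-SVP, and every other level here is a single point on those geometries. How high is the barrier at the level of the optimisation? What does each single point give for that barrier, and what for the energy between the two sides?

For all that comes next, energies are given in electronic energy at B3LYP-D3(BJ)/def2-SVP in the gas phase, unless something else is named, and a barrier is counted from the reactant at its lowest located minimum. The optimised saddle point stands at a 7.0 kcal/mol barrier in electronic energy above the reactant at its lowest located minimum at B3LYP-D3(BJ)/def2-SVP in the gas phase. A single point with another basis set gives a 7.8 kcal/mol barrier in electronic energy above the reactant at its lowest located minimum at B3LYP-D3(BJ)/def2-TZVP//B3LYP-D3(BJ)/def2-SVP in the gas phase. The next single point gives a 6.9 kcal/mol barrier in electronic energy above the reactant at its lowest located minimum at B3LYP/6-31G(d)//B3LYP-D3(BJ)/def2-SVP in the gas phase. Another functional on that basis set gives a 7.8 kcal/mol barrier in electronic energy above the reactant at its lowest located minimum at M06-2X/6-31G(d)//B3LYP-D3(BJ)/def2-SVP in the gas phase.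

Now the reaction energies. Each side has one carbon-oxygen double bond and one oxygen that bears the silicon atom, and the propyl and methyl groups trade places relative to these two oxygens. What energy separates the two sides? The optimised minima give a reaction energy of -0.9 kcal/mol in electronic energy between the separate, relaxed molecules of the two sides at B3LYP-D3(BJ)/def2-SVP in the gas phase. With the other basis set, the calculation arrives at a reaction energy of -0.9 kcal/mol in electronic energy between the separate, relaxed molecules of the two sides at B3LYP-D3(BJ)/def2-TZVP//B3LYP-D3(BJ)/def2-SVP in the gas phase. The next single point comes to a reaction energy of 0.3 kcal/mol in electronic energy between the separate, relaxed molecules of the two sides at B3LYP/6-31G(d)//B3LYP-D3(BJ)/def2-SVP in the gas phase. The last of the four stands at a reaction energy of -0.1 kcal/mol in electronic energy between the separate, relaxed molecules of the two sides at M06-2X/6-31G(d)//B3LYP-D3(BJ)/def2-SVP in the gas phase.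

How far does each single point lie from the barrier of the optimisation? Taking the levels in the same sequence, set against B3LYP-D3(BJ)/def2-SVP, B3LYP-D3(BJ)/def2-TZVP//B3LYP-D3(BJ)/def2-SVP moves the barrier, counted from the reactant at its lowest located minimum, by 0.8 kcal/mol, which counts as about the same, both in electronic energy in the gas phase. For the next one, set against B3LYP-D3(BJ)/def2-SVP, B3LYP/6-31G(d)//B3LYP-D3(BJ)/def2-SVP moves the barrier, counted from the reactant at its lowest located minimum, by 0.0 kcal/mol, which counts as about the same, both in electronic energy in the gas phase. And for the last one, set against B3LYP-D3(BJ)/def2-SVP, M06-2X/6-31G(d)//B3LYP-D3(BJ)/def2-SVP moves the barrier, counted from the reactant at its lowest located minimum, by 0.8 kcal/mol, which counts as about the same, both in electronic energy in the gas phase.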